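On seeing the structures, the forecaster thought of two atoms above all: the sulfur of the one molecule and the carbon of the other that bears bromine. The reaction as drawn is `C[S:8]Cc1ccc(Cl)cc1.COC(=O)[CH2:9][Br:5]>>COC(=O)[CH2:9][S@+:8](C)Cc1ccc(Cl)cc1.[Br-:5]`. As drawn, from left to right, this step is a bimolecular alkylation of a sulfide by an alkyl halide to a sulfonium salt. Partner A is `C[S:8]Cc1ccc(Cl)cc1`, which bears S8, and partner B is `COC(=O)[CH2:9][Br:5]`, which bears Br5 and C9. In partner A, S8 carries a methyl group and a benzyl group, and the chlorine stands para on the ring. In partner B, C9 is a methylene carbon that joins the ester group to Br5. The drawing demands that S8-C9 forms and C9-Br5 breaks. In the product S8 carries three carbon groups and a formal positive charge, and Br5 has left as bromide.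

The forecaster reasoned that the ester carbonyl beside C9 should make this primary carbon an excellent site for attack from the back. It reasoned that the bond from carbon to bromine should be long and weak, and that breaking it should cost relatively little. The forecaster judged that the chlorine was too remote to change much, and that the sulfide should be a moderately good nucleophile. The forecaster thought the soft sulfur well matched to the soft electrophile. Two neutral molecules would give a cation and an anion, and the forecaster argued that the acetonitrile continuum should largely offset that cost. From that balance the forecaster inferred that the transition state should be central. The forecaster concluded that the attack should be facile yet still have a barrier. It pictured C9-Br5 stretched well beyond its equilibrium length at the saddle point, and it pictured S8-C9 somewhat longer than in the product. The forecaster expected the two lengths to be close to each other, in a balanced and synchronous substitution.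

What does the path look like? The path runs in one stage, and the saddle point has a single imaginary frequency of 396i cm-1. Partner B enters with a C9-Br5 distance of 1.98 Å at the reactant end of the path. The optimised saddle point has a C9-Br5 distance of 2.50 Å at the transition state. The forecast of 2.50 Å for C9-Br5 came out exactly right, which counts as a hit. Across the forming bond the same structure has an S8-C9 distance of 2.44 Å. The forecast of 2.45 Å for S8-C9 came out 0.01 Å too long, which counts as a hit. The other end of the path has an S8-C9 distance of 1.83 Å at the product end of the path. The three reacting atoms span an angle S8-C9-Br5 of 173° at the transition state.

How far have the two bonds come at this point? The bond orders are of Wiberg's kind, in the IAO basis and the charges are IAO charges, at B3LYP-D3(BJ)/ma-def2-SVP (with p functions on hydrogen). The saddle point has an S8-C9 bond order of 0.40 at the transition state and a C9-Br5 bond order of 0.44. S8-C9 has made 41% of its change in bond order, and C9-Br5 has made 55% of its change in bond order. On average the two forming and breaking bonds stand at 48% of their change in bond order, with a synchronicity of 0.86 at the transition state. In the motion across the saddle, S8-C9 makes up 52% of the stretching of the two forming and breaking bonds in the imaginary mode, and C9-Br5 makes up 48% of the stretching of the two forming and breaking bonds in the imaginary mode. The blind forecast that the transition state would be central holds: the saddle point is central.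

Where does the charge stand? The three reacting atoms start with 0.06 e on S8 at the reactant end of the path, -0.30 e on C9 and -0.08 e on Br5. At the saddle point they carry 0.33 e on S8 at the transition state, -0.22 e on C9 and -0.56 e on Br5. Partner A has given up 0.41 e of charge at the transition state, and partner B has taken up 0.41 e of charge at the transition state. The frontier orbitals of the two molecules offer a further view of the pairing: the gap from the HOMO of partner B to the LUMO of partner A at B3LYP-D3(BJ)/ma-def2-SVP (with p functions on hydrogen), 7.0 eV, is larger than the gap from the HOMO of partner A to the LUMO of partner B at B3LYP-D3(BJ)/ma-def2-SVP (with p functions on hydrogen), 4.6 eV.

What remains is the energy of the step. Barriers are counted from the separated molecules; unless something else is named they are given in electronic energy, in a conductor-like polarizable continuum model of acetonitrile, at ωB97M-V/def2-TZVP//B3LYP-D3(BJ)/ma-def2-SVP (with p functions on hydrogen); the geometries were optimised in that medium too. Reaching the saddle geometry has its price in each molecule, and the electronic distortion energy of partner A at B3LYP-D3(BJ)/ma-def2-SVP (with p functions on hydrogen) in a conductor-like polarizable continuum model of acetonitrile, 0.4 kcal/mol, is smaller than that of partner B, 23.9 kcal/mol. The pair so distorted has an electronic interaction energy of -17.0 kcal/mol between the two distorted partners at the transition state at B3LYP-D3(BJ)/ma-def2-SVP (with p functions on hydrogen) in a conductor-like polarizable continuum model of acetonitrile. The whole step has a reaction energy in electronic energy between the separate, relaxed molecules of the two sides at ωB97M-V/def2-TZVP//B3LYP-D3(BJ)/ma-def2-SVP (with p functions on hydrogen) in a conductor-like polarizable continuum model of acetonitrile that comes to -6.5 kcal/mol. How high is the climb? One value is a 7.2 kcal/mol barrier in electronic energy above the separated molecules at B3LYP-D3(BJ)/ma-def2-SVP (with p functions on hydrogen) in a conductor-like polarizable continuum model of acetonitrile. The other value is a 15.3 kcal/mol barrier in electronic energy above the separated molecules at ωB97M-V/def2-TZVP//B3LYP-D3(BJ)/ma-def2-SVP (with p functions on hydrogen) in a conductor-like polarizable continuum model of acetonitrile. The blind forecast of 18.0 kcal/mol for the barrier in electronic energy above the separated molecules at ωB97M-V/def2-TZVP//B3LYP-D3(BJ)/ma-def2-SVP (with p functions on hydrogen) in a conductor-like polarizable continuum model of acetonitrile came out 2.7 kcal/mol too high.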